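`CO[C@@H]1[C@H](C=O)[C@@:1]2(N(C)C(C)=O)[N:9]=[N:7][C@@H:4]1[N:2]=[N:6]2`

Let us begin at the two bridgeheads on the board. C1 carries the nitrogen of an amide, a nitrogen that also bears a methyl group, and the ring carbon beside C1 bears the formyl group. C4 carries a hydrogen, and next to it stands the carbon with the methoxy group. The two bridgeheads are joined through N6 and N2 on one side and through N9 and N7 on the other. Here is the step as drawn: `CO[C@@H]1[C@H](C=O)[C@@:1]2(N(C)C(C)=O)[N:9]=[N:7][C@@H:4]1[N:2]=[N:6]2>>CO[C@@H]1[C@H](C=O)[C:1](N(C)C(C)=O)=[N:9][N:7]=[CH:4]1.[N:2]#[N:6]`. The step drawn here, read from left to right, is a retro-Diels-Alder loss of dinitrogen from the bridged adduct of an azine and an alkene or allene.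

We see two bonds break, C1-N6 and N2-C4, and N2 and N6 leave as dinitrogen. C1-N9 rises to a double bond, C4-N7 rises to a double bond, N2-N6 rises to a triple bond, and N7-N9 drops to a single bond. The other product keeps a six-membered ring.

From these structures one would expect the great stability of dinitrogen to make the step strongly exothermic, and the transition state should therefore lie early. The forecaster reasoned that C1 would have more to gain than C4. The lone pair of the amide nitrogen could help C1 as C1-N6 lengthens, so C1-N6 should stretch first and N2-C4 should give way only past the saddle point. The forecaster pictured a path in two stages through a single transition state. It reasoned that part of a carbon-nitrogen single bond would have to break before the gain from dinitrogen could be felt, and that a hurdle should remain.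

Now we follow the path from the reactant end. Unless something else is named, barriers are counted from the minimum at the reactant end of the path and given in electronic energy, in the gas phase, at B3LYP-D3(BJ)/def2-SVP. The charges are IAO charges and the bond orders are of Wiberg's kind, in the IAO basis.

On the climb we watch C1-N6 and N2-C4: the point at 24% of the stretch of the path in which the bonds change has an electronic energy at B3LYP-D3(BJ)/def2-SVP in the gas phase of 6.7 kcal/mol above the minimum at the reactant end of the path, with 1.81 Å for C1-N6 (bond order 0.59), 1.66 Å for N2-C4 (0.72). Where does the transition state lie? The transition state comes at 28% of the stretch of the path in which the bonds change. The blind forecast that the transition state would be early holds: judged by how far the bond changes have come at the transition state, 38% on average (under 40% early, over 60% late), the transition state is early; the per cent of the stretch says where it lies on the way, which is another measure.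

How high is that saddle point? The calculation gives a 10.1 kcal/mol barrier at ωB97M-V/def2-TZVP//B3LYP-D3(BJ)/def2-SVP in the gas phase, in electronic energy, above the minimum at the reactant end of the path. The path's own figure is a 7.0 kcal/mol barrier at B3LYP-D3(BJ)/def2-SVP in the gas phase, in electronic energy, above the minimum at the reactant end of the path. The blind forecast of 23.0 kcal/mol for the barrier in electronic energy above the minimum at the reactant end of the path at B3LYP-D3(BJ)/def2-SVP in the gas phase turned out 16.0 kcal/mol too high.

How do C1-N6 and N2-C4 share out their change? C1-N6 has made half of its change by 32% of the stretch of the path in which the bonds change, and N2-C4 has made half of its change by 39% of that stretch. The blind forecast that C1-N6 would change before N2-C4 along the path has the numbers leaning its way: they put C1-N6 ahead, though not by enough on every measure for a firm call. As for the shape of the path, the forecast that the path would run in two stages does not hold: along the path the bonds change in one stage.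

We look once more at C1-N6 and N2-C4: the point at 96% of the stretch of the path in which the bonds change has an electronic energy at B3LYP-D3(BJ)/def2-SVP in the gas phase of 24.4 kcal/mol below the minimum at the reactant end of the path, with 2.44 Å for C1-N6 (bond order 0.05), 2.42 Å for N2-C4 (0.06). The point at 96% of that stretch is not the path's end: its energy stands 17.9 kcal/mol above the minimum at the product end of the path. Across the whole step we arrive at a reaction energy of -42.3 kcal/mol at B3LYP-D3(BJ)/def2-SVP in the gas phase, in electronic energy, between the minima at the two ends of the path.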